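`CC/[CH:8]=[N+:7](/C)[CH2-:5].Br[C:6]#[CH:1]`

C8-C1 and C5-C6 are the bonds to be made in `CC/[CH:8]=[N+:7](/C)[CH2-:5].Br[C:6]#[CH:1]>>CC[C@H:8]1[N:7](C)[CH2:5][C:6](Br)=[CH:1]1`. As drawn, from left to right, this step is a 1,3-dipolar cycloaddition of an azomethine ylide to an alkyne.

Two molecules stand on the left. The ylide is an open chain: C8 carries a hydrogen and an ethyl group and is double-bonded to N7, which bears a methyl group and the formal positive charge, and N7 is also joined to C5, a methylene end with the formal negative charge. The alkyne has two carbons, with bromine on C6 and hydrogen on C1. No bond is drawn as broken outright. C8-N7 drops to a single bond, and C1-C6 drops to a double bond. One neutral molecule stands on the right, a five-membered ring of C8, N7, C5, C6 and C1, in which nitrogen is the one atom that is not carbon. C8 is a stereocentre as drawn.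

Electronic energies in the gas phase are used throughout; the geometries come from B3LYP-D3(BJ)/def2-SVP and stay the same at both levels; by reaction energy is meant the difference between the separate, relaxed molecules of the two sides. This step's reaction energy reads -85.2 kcal/mol at B3LYP/def2-SVP and -92.5 kcal/mol at B3LYP-D3(BJ)/def2-SVP, a shift of -7.3 kcal/mol. Among the 482 steps counted for this class, the shift has its median at -7.4 kcal/mol; -9.2 kcal/mol to -6.0 kcal/mol holds eight of ten; among those counted, this step lies inside that span. On a further step of the class, the estimate of the reaction energy at B3LYP-D3(BJ)/def2-SVP is the value at B3LYP/def2-SVP less 7.4 kcal/mol; the margin is 1.8 kcal/mol, that span's farthest reach from its median; such a margin covers the move from one level to the other and says nothing of the error left at the second. On this step: -85.2 kcal/mol less 7.4 kcal/mol gives -92.6 kcal/mol, against -92.5 kcal/mol at B3LYP-D3(BJ)/def2-SVP; the difference, 0.1 kcal/mol, is inside the margin.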